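`O=[S@:3](c1ccncc1)[O:8][CH2:7][C:1](Cl)=[CH2:9]`

Five atoms form the ring at the transition state, S3, O8, C7, C1 and C9, in the reaction `O=[S@:3](c1ccncc1)[O:8][CH2:7][C:1](Cl)=[CH2:9]>>O=[S:3](c1ccncc1)([CH2:9][C:1](Cl)=[CH2:7])=[O:8]`. Reading the two sides: C9-S3 forms, C7-O8 breaks, C9-C1 drops to a single bond, and C1-C7 rises to a double bond. O8-S3 rises to a double bond as well. The chlorine stays on C1 and the pyridyl ring stays on S3. The step drawn here, read from left to right, is a [2,3] rearrangement of an allyl sulfinate to an allyl sulfone.

Note to self: the barrier of this one saddle point comes as several numbers, all correct. What do I need to pin down? How high is the saddle point in bare electronic energy? What happens to that figure as each further term comes in? And where does the count start?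

Convention for everything below: energies are given in electronic energy at ωB97M-V/def2-TZVP//B3LYP-D3(BJ)/def2-SVP in the gas phase and a barrier is counted from the reactant at its lowest located minimum, unless something else is named. The bare figure for this step is a barrier that comes to 37.1 kcal/mol in electronic energy above the reactant at its lowest located minimum at ωB97M-V/def2-TZVP//B3LYP-D3(BJ)/def2-SVP in the gas phase.

Zero-point energy is the energy of vibration that a molecule keeps even in its vibrational ground state. Including it, the step has a barrier that comes to 35.9 kcal/mol in electronic energy with zero-point energy above the reactant at its lowest located minimum at ωB97M-V/def2-TZVP//B3LYP-D3(BJ)/def2-SVP in the gas phase. The shift on its own: going from electronic energy to electronic energy with zero-point energy at B3LYP-D3(BJ)/def2-SVP in the gas phase lowers the barrier, counted from the reactant at its lowest located minimum, by 1.2 kcal/mol.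

Moving on to enthalpy, the step has a barrier that comes to 35.6 kcal/mol in enthalpy above the reactant at its lowest located minimum at ωB97M-V/def2-TZVP//B3LYP-D3(BJ)/def2-SVP in the gas phase. Same question for the shift: going from electronic energy to enthalpy at B3LYP-D3(BJ)/def2-SVP in the gas phase lowers the barrier, counted from the reactant at its lowest located minimum, by 1.5 kcal/mol.

Free energy comes next, and the step has a barrier that comes to 37.0 kcal/mol in free energy (harmonic, 1 atm) above the reactant at its lowest located minimum at ωB97M-V/def2-TZVP//B3LYP-D3(BJ)/def2-SVP in the gas phase. For the shift, going from electronic energy to free energy (harmonic, 1 atm) at B3LYP-D3(BJ)/def2-SVP in the gas phase moves the barrier, counted from the reactant at its lowest located minimum, by 0.1 kcal/mol: the two values count as about the same. The low modes are the next thing to change, and the step then has a barrier that comes to 36.4 kcal/mol in free energy (low modes after Grimme, 1 atm) above the reactant at its lowest located minimum at ωB97M-V/def2-TZVP//B3LYP-D3(BJ)/def2-SVP in the gas phase. Again the shift: going from electronic energy to free energy (low modes after Grimme, 1 atm) at B3LYP-D3(BJ)/def2-SVP in the gas phase moves the barrier, counted from the reactant at its lowest located minimum, by 0.7 kcal/mol: the two values count as about the same. Changing the standard state gives a barrier that comes to 37.0 kcal/mol in free energy (harmonic, 1 M) above the reactant at its lowest located minimum at ωB97M-V/def2-TZVP//B3LYP-D3(BJ)/def2-SVP in the gas phase and a barrier that comes to 36.4 kcal/mol in free energy (low modes after Grimme, 1 M) above the reactant at its lowest located minimum at ωB97M-V/def2-TZVP//B3LYP-D3(BJ)/def2-SVP in the gas phase.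

Now the zero of the count. Every barrier so far starts from the reactant at its lowest located minimum. The minimum at the reactant end of the path is a starting point of its own, and from there the step has a barrier that comes to 36.0 kcal/mol in electronic energy above the minimum at the reactant end of the path at ωB97M-V/def2-TZVP//B3LYP-D3(BJ)/def2-SVP in the gas phase.

Last question: where does the step lead? The path ends at the sulfone `C=C(Cl)CS(=O)(=O)c1ccncc1`. The step has a 3.2 kcal/mol reaction energy in electronic energy between the minima at the two ends of the path at B3LYP-D3(BJ)/def2-SVP in the gas phase. The step also has a -10.7 kcal/mol reaction energy in electronic energy between the minima at the two ends of the path at ωB97M-V/def2-TZVP//B3LYP-D3(BJ)/def2-SVP in the gas phase.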